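Two bonds to make in `CC[C:3](COC/[CH:9]=[CH:1]/[CH:4]=[CH2:7])=[CH2:5]>>CC[C@:3]12COC[C@H:9]1[CH:1]=[CH:4][CH2:7][CH2:5]2`: C7-C5 and C9-C3. No bond is drawn as breaking. In the reactant, C1-C9 and C7-C4 are the double bonds of one conjugated chain, with C4-C1 the single bond between them. C5-C3 is a separate double bond, and C3 also carries an ethyl group. A short link of carbon, oxygen and carbon joins C3 to C9 within the one molecule. Reading across the arrow: C1-C9 drops to a single bond, C7-C4 drops to a single bond, C5-C3 drops to a single bond, and C4-C1 rises to a double bond. The product has a six-membered carbon ring fused to a five-membered ring that holds the oxygen.

The step drawn here, read from left to right, is an intramolecular Diels-Alder reaction.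

The saddle point and the minima on both sides were optimised at B3LYP-D3(BJ)/def2-SVP, and the optimised saddle point has a cis ring fusion. Open questions for these notes: how high is the barrier at the geometry's own level, what do the other levels give on those structures, and how far does each one shift the barrier?

Start at home. Here the level is B3LYP-D3(BJ)/def2-SVP in the gas phase, energies are told in electronic energy and a barrier is measured from the reactant at its lowest located minimum, save where something else is named. For this step the calculation gives a 22.4 kcal/mol barrier in electronic energy above the reactant at its lowest located minimum at B3LYP-D3(BJ)/def2-SVP in the gas phase. Between the two ends it has a -34.4 kcal/mol reaction energy in electronic energy between the reactant and the product, each at its lowest located minimum at B3LYP-D3(BJ)/def2-SVP in the gas phase.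

Next, a change of functional with the basis set kept. Single points on the optimised structures give a 20.3 kcal/mol barrier in electronic energy above the reactant at its lowest located minimum at PBE0-D3(BJ)/def2-SVP//B3LYP-D3(BJ)/def2-SVP in the gas phase. From B3LYP-D3(BJ)/def2-SVP to PBE0-D3(BJ)/def2-SVP//B3LYP-D3(BJ)/def2-SVP the barrier, counted from the reactant at its lowest located minimum, falls by 2.1 kcal/mol; both barriers are in electronic energy in the gas phase. The same single points yield a -45.1 kcal/mol reaction energy in electronic energy between the reactant and the product, each at its lowest located minimum at PBE0-D3(BJ)/def2-SVP//B3LYP-D3(BJ)/def2-SVP in the gas phase.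

The last level changes both the functional and the basis set. Its single points give a 28.0 kcal/mol barrier in electronic energy above the reactant at its lowest located minimum at ωB97X-D/def2-TZVP//B3LYP-D3(BJ)/def2-SVP in the gas phase. From B3LYP-D3(BJ)/def2-SVP to ωB97X-D/def2-TZVP//B3LYP-D3(BJ)/def2-SVP the barrier, counted from the reactant at its lowest located minimum, rises by 5.6 kcal/mol; both barriers are in electronic energy in the gas phase. For the two ends, the same single points yield a -38.0 kcal/mol reaction energy in electronic energy between the reactant and the product, each at its lowest located minimum at ωB97X-D/def2-TZVP//B3LYP-D3(BJ)/def2-SVP in the gas phase.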